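The forecaster thought at once of a sigmatropic shift running through a six-membered cyclic transition state. The drawn structures set the frame. The reactant `[CH2:13]=[CH:12][CH2:4][O:8][c:5]1[cH:10][cH:2][c:1](O)[cH:3][cH:6]1` carries an allyl group on the ether oxygen O8, which sits on ring carbon C5, and a hydroxyl group on C1 at the opposite corner of the six-membered ring. In the product `[CH2:4]=[CH:12][CH2:13][C@H:10]1[CH:2]=[C:1](O)[CH:3]=[CH:6][C:5]1=[O:8]` the allyl group stands on C10, the ring carbon next to C5. O8-C4 breaks, and C10-C13 forms. C5-O8 and C4-C12 rise to double bonds, C12-C13 drops to a single bond, and C10 becomes a tetrahedral carbon that still bears its hydrogen.

For the barrier, the forecaster reasoned that the ring would have to give up its special stabilisation on the way to the dienone. It reasoned that the cost should therefore exceed that of the shift in an open-chain allyl vinyl ether. The hydroxyl group on C1 was thought to act as a donor toward C5 and the ring carbons, and the forecaster expected this to help the developing carbonyl group. On balance the forecaster expected some relief from this group compared with the ether that lacks it.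

For the geometry, the forecaster expected a fairly synchronous shift in which the carbon-oxygen bond would be further gone than the new carbon-carbon bond was made. It reasoned, mistakenly, that the lone pairs on oxygen should stabilise a partial positive charge on the allyl side; O8 is the departing atom, and draws electron density from the allyl group rather than donating to it. The forecaster pictured the ring as only partly changed at the saddle point, with bonding roughly midway in its transfer, and it concluded that the transition state would be central.

In the optimised saddle point six of the labelled atoms, C10, C5, O8, C4, C12 and C13, make up a ring in the chair shape, and the structure has a single imaginary frequency of 368i cm-1. The new carbon-carbon contact appears there with a C10-C13 distance of 2.22 Å at the transition state, against a C10-C13 distance of 1.56 Å at the product end of the path. On this length, the blind forecast of 2.25 Å for C10-C13 at the transition state was 0.03 Å too long, which counts as a hit. The ether linkage starts with an O8-C4 distance of 1.42 Å at the reactant end of the path, and the saddle point shows an O8-C4 distance of 2.14 Å at the transition state. The forecast of 1.95 Å for O8-C4 was 0.19 Å too short.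

How far has each bond come at this point? A note on terms: bond orders are Wiberg bond orders in the IAO basis and charges are IAO charges, at B3LYP-D3(BJ)/def2-SVP. The computed structure has a C10-C13 bond order of 0.36 at the transition state and an O8-C4 bond order of 0.29. Expressed as progress, C10-C13 has made 38% of its change in bond order, while O8-C4 has made 70% of its change in bond order. Within the allyl fragment the calculation finds a C4-C12 bond order of 1.52 and a C12-C13 bond order of 1.42, and the carbonyl in the making shows a C5-O8 bond order of 1.45. The oxygen carries -0.34 e on O8 at the reactant end of the path and -0.45 e on O8 at the transition state. On average the two forming and breaking bonds stand at 54% of their change in bond order. As to the place of the saddle point on the path, the blind forecast that the transition state would be central holds: the transition state is central.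

The height of the climb remains. For the energies, what follows is free energy (low modes after Grimme, 1 M) at ωB97M-V/def2-TZVP on geometries from B3LYP-D3(BJ)/def2-SVP in the gas phase wherever nothing else is named, with each barrier counted from the reactant at its lowest located minimum. The two sides of the step are separated by a reaction energy in free energy (low modes after Grimme, 1 M) between the separate, relaxed molecules of the two sides at ωB97M-V/def2-TZVP//B3LYP-D3(BJ)/def2-SVP in the gas phase that comes to 7.3 kcal/mol. The passage over the chair saddle point comes with a 38.3 kcal/mol barrier in free energy (low modes after Grimme, 1 M) above the reactant at its lowest located minimum at ωB97M-V/def2-TZVP//B3LYP-D3(BJ)/def2-SVP in the gas phase. Set against this number, the blind forecast of 31.0 kcal/mol for the barrier in free energy (low modes after Grimme, 1 M) above the reactant at its lowest located minimum at ωB97M-V/def2-TZVP//B3LYP-D3(BJ)/def2-SVP in the gas phase was 7.3 kcal/mol too low.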